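The bonds to be made and broken, named by their atom labels, are read from the reaction as drawn: `C/[C:7](=[NH+:1]/[CH2-:2])[C@H:9](O)[CH:5](C)C>>C/[C:7]([NH:1][CH2:2][CH:5](C)C)=[CH:9]\O`. In this step a carbon-carbon bond forms, a carbon-carbon bond breaks, a carbon-carbon single bond becomes a double bond and a carbon-nitrogen double bond becomes a single bond; the steps of its class, steps that start from one molecule, taken from a public data set and computed anew, all share this pattern of bonds between the same elements. The sorting looks at the changing bonds and at which of them share an atom, at nothing beyond in the molecule; the members hold up to 9 non-hydrogen atoms. C5-C2 forms and C5-C9 breaks, and C5 is the carbon that these two bonds share. The reactant is one open-chain molecule with two formal charges: N1 is positive and bears one hydrogen, and C2, a methylene end on N1, is negative. N1 also carries a double bond to C7, and C7 bears a methyl group and C9. C9 is a stereocentre with a hydroxyl group, one hydrogen and C5 on it, and C5 bears two methyl groups and one hydrogen. The product is a neutral molecule in which C5, with its two methyl groups, is bonded to C2. C2 is now a methylene group between N1 and C5, and N1 is a neutral amine nitrogen with its one hydrogen and single bonds to C2 and C7. C7-C9 rises to a double bond, and C9 is an enol carbon with the hydroxyl group and one hydrogen. In this class one molecule passes through the saddle point; level, geometries and harmonic frequencies: B3LYP-D3(BJ)/def2-SVP, gas phase; both barriers count from the minimum at the reactant end of the path. The energy that vibrations keep at absolute zero, the zero-point energy, differs between starting point and saddle point: that difference is added to the electronic barrier. This step's barrier goes from 42.6 kcal/mol in electronic energy to 41.1 kcal/mol with zero-point energy: by -1.5 kcal/mol. Counted over 35 of the class's steps, the correction has a median of -2.0 kcal/mol; the middle four fifths reach from -2.3 kcal/mol to -0.6 kcal/mol; the step told here lies inside that range. Taking 2.0 kcal/mol off the electronic barrier of each of these steps gave the one with zero-point energy to within 1.4 kcal/mol in at least four cases in five: the margin to keep. Checked on this step itself: 40.6 kcal/mol from the rule, 41.1 kcal/mol from the calculation, a distance of 0.5 kcal/mol, inside the margin.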